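What sits at the reacting atoms? Read it off the reaction as drawn: `c1ccc([C@@H:5]2[C:1](c3ncco3)=[CH:8][CH2:4][N:2]=[N:7]2)cc1>>c1ccc(/[CH:5]=[C:1](/c2ncco2)[CH:8]=[CH2:4])cc1.[N:7]#[N:2]`. The step drawn here, read from left to right, is a retro-Diels-Alder loss of dinitrogen from a 3,6-dihydropyridazine to a diene.

Take the reactant, `[CH:8]1=[C:1](c2ncco2)[C@@H:5](c2ccccc2)[N:7]=[N:2][CH2:4]1`, and you have a six-membered ring of four carbons and two nitrogens. Walk round it: C5 is joined to N7, N7 is doubly bonded to N2, N2 is joined to C4, C4 is joined to C8, C8 is doubly bonded to C1, and C1 closes the ring at C5. What does each carbon carry? C5 bears a phenyl group and one hydrogen, and it is a stereocentre as drawn. C1 bears an oxazole ring, joined through the carbon that lies between the oxazole's nitrogen and oxygen. C8 bears one hydrogen, and C4 is a methylene carbon with two hydrogens. You can see the contrast between the two carbons that hold the nitrogens: C5 carries the phenyl group and has the oxazole-bearing C1 as its neighbour, while C4 carries nothing but hydrogen outside the ring.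

Which bonds change? Two bonds break, C5-N7 and C4-N2, and these are the two links between the nitrogens and the carbons. N2-N7 rises to a triple bond, and that pair leaves as dinitrogen, `N#N`. Among the carbons, C5-C1 rises to a double bond, C8-C4 rises to a double bond, and C1-C8 drops to a single bond. In the open-chain diene `[CH2:4]=[CH:8]/[C:1](=[CH:5]\c1ccccc1)c1ncco1`, C5 is no longer a stereocentre, the phenyl group and the oxazole ring stand on opposite sides of the C5-C1 double bond as drawn, and C4 is a terminal methylene end.

Gas phase, electronic energies, barriers from the reactant at its lowest located minimum; the geometries come from B3LYP-D3(BJ)/def2-SVP. -1.7 kcal/mol: by so much this step's barrier moves from B3LYP-D3(BJ)/def2-SVP, 9.7 kcal/mol, to B3LYP-D3(BJ)/def2-TZVP, 8.0 kcal/mol. Eight of ten of the 326 steps of its class computed alike show a move between -2.0 kcal/mol and -1.2 kcal/mol, with a median of -1.7 kcal/mol: this step lies inside that span. Add the class's median to a barrier at B3LYP-D3(BJ)/def2-SVP: in eight of ten or more of these steps the sum lay within 0.5 kcal/mol of the barrier at B3LYP-D3(BJ)/def2-TZVP; on a next step of the class allow for as much. On this step itself 9.7 kcal/mol with the median added gives 8.0 kcal/mol, 0.0 kcal/mol from the 8.0 kcal/mol at B3LYP-D3(BJ)/def2-TZVP: within that allowance.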